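A: The forecaster saw the structures and the bonds that change, and it saw no number from the calculation. The step as drawn is `c1(cc(F)c(Nc2nc(ncc2)Nc2ccc(C#N)cc2)c(F)c1)-c1c(Cl)[c:6]([Cl:3])ncc1.c1cc(cc[c:2]1[O-:5])F>>c1(F)cc(-c2ccn[c:6](c2Cl)[O:5][c:2]2ccc(cc2)F)cc(c1Nc1nc(Nc2ccc(C#N)cc2)ncc1)F.[Cl-:3]`.

B: What kind of step is that?

A: The change drawn is an attack of an anion on an aromatic carbon that carries a halogen.

B: Which atoms are involved?

A: In the reactants, O5 of the 4-fluorophenoxide sits on C2 and carries the negative charge. C6 stands next to the ring nitrogen of the substrate and bears Cl3, and the neighbouring ring carbon bears a second chlorine. In the products, C6-O5 is a new bond, C6-Cl3 is lost, and Cl3 has left as chloride.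

B: How did the forecaster reason toward a barrier?

A: The forecaster reasoned that in the gas phase nothing would hold the anion back, which should favour attack.

B: What would work against that?

A: The forecaster assumed that the anion would sit strongly bound to the acidic amine hydrogens of the substrate. It reasoned that the oxygen would have to give up much of that binding to reach C6. The forecaster concluded that this cost should show in the barrier.

B: And what geometry did it picture?

A: The forecaster judged the phenoxide a weak nucleophile and the ring only moderately activated. It concluded that the oxygen would have to come in close before chloride began to leave. It expected the new carbon-oxygen bond to be clearly longer than a finished aryl ether bond. It also expected the carbon-chlorine bond to be stretched, with chloride departure begun but not advanced.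

B: Now the calculation. How high is the climb?

A: The geometries and energies are those of a neural network potential, OrbMol v2. The measure is gas-phase electronic energy, from the partners' complex. The calculation yields a barrier of 16.7 kcal/mol. The blind forecast of 22.0 kcal/mol for the barrier turned out 5.3 kcal/mol too high. One arrangement and conformer of the partners was followed, and a lower one may exist.

B: And the energy of the whole step?

A: The step comes out with a -19.2 kcal/mol reaction energy between the two end minima, the products staying together as one complex.

B: What happens to the charge on the two partners?

A: Wiberg bond orders and charges were computed with GFN2-xTB. The 4-fluorophenoxide has given up electron density at the transition state, and the substrate has taken up electron density at the transition state.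

B: How close does the oxygen come?

A: The product has a C6-O5 distance of 1.38 Å at the path's end, and the saddle point has C6-O5 measuring 1.83 Å in the transition structure. The guess of 1.85 Å for C6-O5 came out 0.02 Å too long.

B: What do the bond orders on that oxygen say?

A: The saddle point carries a C6-O5 bond order of 0.44, beside a C2-O5 bond order of 1.20.

B: And the chlorine?

A: The reactant side has C6-Cl3 measuring 1.74 Å at the reactant end. The saddle point has a C6-Cl3 bond order of 0.91 at the transition state, with C6-Cl3 of length 1.79 Å in the transition structure. The guess of 2.10 Å for C6-Cl3 came out 0.31 Å too long. The potential aims to copy ωB97M-V/def2-TZVPD. To match DFT on like steps, the energy of the saddle point was lowered by three tenths of a kcal/mol.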